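The ring of atoms in which the bonds change has five members, three from one molecule and two from the other: `[N-:9]=[N+:2]=[O:6].CCO[CH:3]=[C:4](C)C>>CCO[C@H:3]1[O:6][N:2]=[N:9][C:4]1(C)C`.

The step drawn here, read from left to right, is a 1,3-dipolar cycloaddition of nitrous oxide to an alkene.

What are the two molecules on the left? The molecule `[N-:9]=[N+:2]=[O:6]` is a chain of three atoms, with N2 in the middle, O6 at one end and N9 at the other. As drawn, N2 carries a positive formal charge and N9 a negative one. The molecule `CCO[CH:3]=[C:4](C)C` is an alkene whose double bond joins C3 and C4.

What stands on the right? One molecule, `CCO[C@H:3]1[O:6][N:2]=[N:9][C:4]1(C)C`, stands there. It is a five-membered ring and carries no formal charges.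

Which bonds are new on the product side? Two bonds form. O6-C3 is a new bond, and it joins the oxygen end of the chain to the alkene. N9-C4 is a new bond too, and it joins the nitrogen end of the chain to the alkene.

Which bonds are gone? The double bond of the alkene is gone: C3-C4 drops to a single bond. The nitrogen-oxygen double bond is gone as well: O6-N2 drops to a single bond.

What sits at the two reacting carbons? C3 bears an ethoxy group and a hydrogen, and C4 bears two methyl groups. On the product side C3 carries two oxygen atoms, O6 and that of the ethoxy group, and the drawing gives it one definite configuration.

A single level serves throughout, B3LYP-D3(BJ)/def2-SVP in the gas phase, for geometries and harmonic frequencies too; each reaction energy is the difference between the separate, relaxed molecules of the two sides: what the product side has, less what the reactant side has; the class is one in which two molecules become one.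

In electronic energy the reaction energy is -12.9 kcal/mol, with zero-point energy -9.8 kcal/mol: this step's correction comes to +3.1 kcal/mol.

The correction is a change in zero-point energy, the energy that every vibration keeps even at absolute zero: where two molecules join, part of their translation and rotation turns into new vibrations, which add to the product side's zero-point energy.

Over 22,029 computed steps of every class in which two molecules become one (up to 28 non-hydrogen atoms), +4.5 kcal/mol is the median correction, and from +3.4 kcal/mol to +5.6 kcal/mol lie four in five; so a step of no known class is estimated by its electronic reaction energy plus 4.5 kcal/mol, with 1.1 kcal/mol as the margin. That margin comes from the classes counted, most of them cycloadditions, and holds less often outside them.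

Within the class, over 152 counted steps, the correction has its median at +3.0 kcal/mol; +2.5 kcal/mol to +3.4 kcal/mol holds four of five; this step's own correction lies inside that range.

With the class known, add 3.0 kcal/mol to a further step's electronic reaction energy to get the one with zero-point energy, with a margin of 0.5 kcal/mol, as far as that range reaches from the median; a margin here is on the correction alone, not on the reaction energy's own accuracy.

For this step the count of molecules alone leads to -8.4 kcal/mol, the calculation to -9.8 kcal/mol: a gap of 1.4 kcal/mol, outside the count's margin of 1.1 kcal/mol.

With the class known, -12.9 kcal/mol plus 3.0 kcal/mol comes to -9.9 kcal/mol, which leaves 0.1 kcal/mol to the computed -9.8 kcal/mol, inside the class's margin of 0.5 kcal/mol; on this step the class's rule is the closer of the two.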